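Trust nothing yet; read the structures. The reaction as drawn is `N#Cc1cccc([C:5]2=[CH:9][CH2:4][O:8][S@@:7](=O)[CH2:3]2)c1>>N#Cc1cccc([C:5]([CH:9]=[CH2:4])=[CH2:3])c1.O=[S:7]=[O:8]`. At the reactant end the sultine ring is whole, and it has six atoms: going round, C5, C9, C4, O8, S7 and C3. C5 carries the aryl ring, whose cyano group stands in the meta position, and a double bond joins C5 to C9. C3 and C4 are the two methylene carbons of the ring. O8 links C4 to S7, and S7 carries a second oxygen outside the ring.

The step drawn here, read from left to right, is a retro-hetero-Diels-Alder loss of sulfur dioxide from a sultine to a diene.

What must change can be read from the two sides of the arrow. Two bonds break: C3-S7 breaks and C4-O8 breaks. On the carbon side, C3-C5 rises to a double bond, C9-C4 rises to a double bond, and C5-C9 drops to a single bond. On the other side, O8-S7 rises to a double bond, and S7 leaves with both oxygens as sulfur dioxide. The aryl ring stays on C5 throughout.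

The drawing stops there, and the calculation takes over. In what comes, energies are given in electronic energy at B3LYP-D3(BJ)/def2-SVP in the gas phase, unless something else is named, and a barrier is counted from the minimum at the reactant end of the path. Likewise, the bond orders are of Wiberg's kind, in the IAO basis.

A sceptic wants lengths and heights, beginning with the two bonds that must go. How long are C3-S7 and C4-O8 at a point close to the reactant end? At 1% of the stretch of the path in which the bonds change the electronic energy at B3LYP-D3(BJ)/def2-SVP in the gas phase is 2.5 kcal/mol above the minimum at the reactant end of the path, with C3-S7 at 1.88 Å (bond order 0.80), C4-O8 at 1.46 Å (0.91).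

Now for the highest point. Where does the transition state lie? The transition state comes at 51% of the stretch of the path in which the bonds change. The reacting atoms form a ring of six atoms there, endo. How far have the bond changes come at that point? Judged by how far the bond changes have come at the transition state, 58% on average (under 40% early, over 60% late), the transition state is central; the per cent of the stretch says where it lies on the way, which is another measure. The path runs in one stage. What do C3-S7 and C4-O8 measure at the transition state? At 51% of the stretch of the path in which the bonds change the electronic energy at B3LYP-D3(BJ)/def2-SVP in the gas phase is 18.9 kcal/mol above the minimum at the reactant end of the path, with C3-S7 at 2.23 Å (bond order 0.44), C4-O8 at 2.01 Å (0.37).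

How high is the climb, counted properly? The climb comes out as an 18.9 kcal/mol barrier in electronic energy above the minimum at the reactant end of the path at B3LYP-D3(BJ)/def2-SVP in the gas phase. The same climb stands at a 23.3 kcal/mol barrier in electronic energy above the minimum at the reactant end of the path at ωB97M-V/def2-TZVP//B3LYP-D3(BJ)/def2-SVP in the gas phase.

What is left of C3-S7 and C4-O8 further along the path? At 77% of the stretch of the path in which the bonds change the electronic energy at B3LYP-D3(BJ)/def2-SVP in the gas phase is 14.9 kcal/mol above the minimum at the reactant end of the path, with C3-S7 at 2.45 Å (bond order 0.22), C4-O8 at 2.33 Å (0.13). At 77% of that stretch the path is not yet at its end: the energy there lies 5.3 kcal/mol above the minimum at the product end of the path. The whole step carries a reaction energy of 9.6 kcal/mol in electronic energy between the minima at the two ends of the path at B3LYP-D3(BJ)/def2-SVP in the gas phase.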